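Question: how far along its path does the saddle point of this step lie, and where does that place the step among the others of its class?

Answer: begin at the reactant end of the path, before any bond has started to change. Two molecules stand there, `CCC(=C=O)C(C)=O` and `C#COC`, and with the reacting atoms labelled the reaction is drawn as `CC[C:9](=[C:4]=[O:5])[C:2](C)=[O:1].CO[C:10]#[CH:7]>>CC[c:9]1[c:4](=[O:5])[c:10](OC)[cH:7][o:1][c:2]1C`. The step drawn here, read from left to right, is a [4+2] cycloaddition of an alpha-oxoketene with an alkyne to a 4H-pyran-4-one.

The alpha-oxoketene is an open chain. C9 is doubly bonded to C4, and C4 is doubly bonded to O5: this is the ketene unit, with C4 as its central carbon. C9 bears no hydrogen. Its two further substituents are an ethyl group and an acetyl group, whose carbonyl carbon is C2 and whose carbonyl oxygen is O1. C2 also carries the methyl group of that acetyl. The four atoms O1, C2, C9 and C4 therefore make up the four-atom part of the drawn cycloaddition. The alkyne supplies the other two atoms: C7 and C10 are joined by a triple bond, C7 bears a hydrogen, and C10 bears a methoxy group.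

Two bonds form. O1-C7 joins the carbonyl oxygen to the alkyne carbon that bears the hydrogen, and C4-C10 joins the central ketene carbon to the alkyne carbon that bears the methoxy group. The bonds between them are redrawn: O1-C2 drops to a single bond, C2-C9 rises to a double bond, C9-C4 drops to a single bond, and C7-C10 drops to a double bond. Every pair of atoms bonded in the two partners stays bonded in the product, and the new connections close a ring.

That product is `CC[c:9]1[c:2](C)[o:1][cH:7][c:10](OC)[c:4]1=[O:5]`, and its ring has six atoms: O1, C2, C9, C4, C10 and C7. Read around this ring, C2 carries the methyl group, C9 the ethyl group, C4 the exocyclic oxygen O5, C10 the methoxy group and C7 the hydrogen.

How far a bond has come means the share that it has made of its change in Wiberg bond order between the path's two ends; energies are electronic, at B3LYP-D3(BJ)/def2-SVP, in the gas phase, counted from the complex of the two partners. 23.8 kcal/mol up to the saddle point, -64.2 kcal/mol from end to end of the path. The saddle point in numbers: O1-C7 2.18 Å (bond order 0.21) and C4-C10 2.07 Å (bond order 0.33). On the mean the two forming bonds have come 25% of their way at the saddle point; the 102 steps of its class computed alike show a median of 24%, eight of ten between 15% and 27%: this step lies inside that span. Up to a reaction energy of -58.8 kcal/mol, their median, these steps make up the more downhill half, with saddle points at a median of 21%; the other half at 26%: in this class the bonds have come less far at the saddle points of the more downhill steps; this step is of the more downhill half. Its class beside two others computed alike, in the order of their median reaction energies; each gives that median and the median of how far the bonds have come at the saddle points: this step's class, 102 steps: -58.8 kcal/mol, 24%; a Chapman rearrangement, 111 steps: -18.7 kcal/mol, 46%; a 1,3-silyl shift of an allylsilane, 45 steps: +4.2 kcal/mol, 52%. Over the steps of this step's class the bond in O1-C7's place is the further along at the saddle point in 0 of every 100, the one in C4-C10's place in 81; in 19 the two are level or no call can be made; for this step no call can be made. Eight of ten or more of the steps of this step's class keep within 9 points of its median; allow for as much on a next step of the class; less far the more downhill that next step is.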